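`CC(=O)O[C:3]([CH:8]=[CH2:7])=[CH2:5].NC(=O)[CH:9]=[CH2:2]`

I start with the ring of atoms in which the bonds change. At the saddle point the reacting atoms form a ring of six: C3, C8, C7, C9, C2, C5. I trace it on the labelled reaction, `CC(=O)O[C:3]([CH:8]=[CH2:7])=[CH2:5].NC(=O)[CH:9]=[CH2:2]>>CC(=O)O[C:3]1=[CH:8][CH2:7][C@H:9](C(N)=O)[CH2:2][CH2:5]1`.

The diene is `CC(=O)O[C:3]([CH:8]=[CH2:7])=[CH2:5]`. It carries an acetoxy group on C3. Its carbon chain runs C7, C8, C3, C5, and it reacts in the s-cis shape. The alkene partner is `NC(=O)[CH:9]=[CH2:2]`. Its amide group is attached to C9, and C2 is the free methylene end.

Now the bonds. C7-C9 forms. C5-C2 forms. That makes two new bonds, and they close the ring. Inside the diene, C7-C8 drops to a single bond. C3-C5 drops to a single bond. C8-C3 rises to a double bond. In the alkene partner, C9-C2 drops to a single bond. The product is `CC(=O)O[C:3]1=[CH:8][CH2:7][C@H:9](C(N)=O)[CH2:2][CH2:5]1`, a cyclohexene with the acetoxy group on the ring double bond and the amide group on the stereocentre C9. The approach is exo. I commit to that reading of the step and go on.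

Next I need energies, and I fix the convention before anything else: unless something else is named, an energy here is an electronic energy at B3LYP-D3(BJ)/def2-SVP in the gas phase, and a barrier is counted from the separated molecules. The saddle point and the minima on both sides were optimised there. Every other level is a single point on those structures.

How high is the barrier at the geometry's own level? The calculation finds an 8.7 kcal/mol barrier in electronic energy above the separated molecules at B3LYP-D3(BJ)/def2-SVP in the gas phase. What does the step give back? The same treatment yields a reaction energy in electronic energy between the separate, relaxed molecules of the two sides at B3LYP-D3(BJ)/def2-SVP in the gas phase that comes to -51.4 kcal/mol.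

What do the other levels say about these same structures? I take them by name, one at a time.

I begin with the Minnesota level. The single points there give a 13.7 kcal/mol barrier in electronic energy above the separated molecules at M06-2X/def2-TZVP//B3LYP-D3(BJ)/def2-SVP in the gas phase. As for the shift, going from B3LYP-D3(BJ)/def2-SVP to M06-2X/def2-TZVP//B3LYP-D3(BJ)/def2-SVP, in electronic energy in the gas phase, raises the barrier, counted from the separated molecules, by 4.9 kcal/mol. For the whole step I note a reaction energy in electronic energy between the separate, relaxed molecules of the two sides at M06-2X/def2-TZVP//B3LYP-D3(BJ)/def2-SVP in the gas phase that comes to -49.9 kcal/mol.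

Then the range-separated level, with the geometry's basis set kept. Here I get a 12.7 kcal/mol barrier in electronic energy above the separated molecules at ωB97X-D/def2-SVP//B3LYP-D3(BJ)/def2-SVP in the gas phase. Against the home number, going from B3LYP-D3(BJ)/def2-SVP to ωB97X-D/def2-SVP//B3LYP-D3(BJ)/def2-SVP, in electronic energy in the gas phase, raises the barrier, counted from the separated molecules, by 4.0 kcal/mol. The step itself comes with a reaction energy in electronic energy between the separate, relaxed molecules of the two sides at ωB97X-D/def2-SVP//B3LYP-D3(BJ)/def2-SVP in the gas phase that comes to -59.1 kcal/mol.

One level is left, with the other basis set. The computed result is a 15.2 kcal/mol barrier in electronic energy above the separated molecules at ωB97X-D/def2-TZVP//B3LYP-D3(BJ)/def2-SVP in the gas phase. The step as a whole has a reaction energy in electronic energy between the separate, relaxed molecules of the two sides at ωB97X-D/def2-TZVP//B3LYP-D3(BJ)/def2-SVP in the gas phase that comes to -52.0 kcal/mol. For the shift, going from B3LYP-D3(BJ)/def2-SVP to ωB97X-D/def2-TZVP//B3LYP-D3(BJ)/def2-SVP, in electronic energy in the gas phase, raises the barrier, counted from the separated molecules, by 6.5 kcal/mol.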